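`C=C[C:7]#[N+:2][O-:5].FC(F)[C:6](C1CC1)=[O:8]`

Which bonds among C7, N2, O5, C6 and O8 have to be made and broken in `C=C[C:7]#[N+:2][O-:5].FC(F)[C:6](C1CC1)=[O:8]>>C=C[C:7]1=[N:2][O:5][C@@:6](C(F)F)(C2CC2)[O:8]1`?

As drawn, from left to right, this step is a 1,3-dipolar cycloaddition of a nitrile oxide to a carbonyl group.

What are the two molecules on the left? `C=C[C:7]#[N+:2][O-:5]` is the nitrile oxide. Its C7 is joined to N2 by a triple bond, N2 bears the positive formal charge, and O5, bonded to N2, bears the negative one. A vinyl group sits on C7. `[O:8]=[C:6](C(F)F)C1CC1` is a ketone whose carbonyl group is the double bond O8-C6. On C6 sit a difluoromethyl group and a cyclopropyl ring.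

What stands on the right? `C=C[C:7]1=[N:2][O:5][C@@:6](C(F)F)(C2CC2)[O:8]1` is a single molecule built around a ring of five atoms, running C7, N2, O5, C6, O8. N2 and O5 carry no formal charge on this side.

Which bonds are new, and which are gone? Two bonds form: C7-O8 joins the carbon of the nitrile oxide to the carbonyl oxygen, and O5-C6 joins the oxide oxygen to the carbonyl carbon. C7-N2 drops to a double bond. O8-C6 drops to a single bond. Both of these remain as bonds in the ring, and no pair of atoms drawn as bonded on the left stands apart on the right.

What has changed at the reacting carbons? C7 now holds a double bond to N2 and a single bond to O8. C6 is a stereocentre as drawn, with O5 and O8 both bonded to it.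

Geometries, harmonic frequencies and energies are all computed at B3LYP-D3(BJ)/def2-SVP in the gas phase; in this class two molecules become one; the two reaction energies told here are taken between the separate, relaxed molecules of the two sides, as the product side's energy less the reactant side's; 298.15 K, every species an ideal gas at 1 atm; the entropy term means minus the temperature times the entropy of the product side less that of the reactant side, so lost entropy shows as a plus. This step has an electronic reaction energy of -32.5 kcal/mol; in free energy it stands at -15.2 kcal/mol: a correction of +17.3 kcal/mol. One molecule is left where two moved and turned freely, their lost motion now vibration: the entropy term alone comes to +15.1 kcal/mol; zero-point energy and thermal enthalpy make up the other +2.2 kcal/mol of the correction. Across all classes, over 30,148 computed steps in which two molecules become one (none larger than 28 non-hydrogen atoms), the median correction is +18.1 kcal/mol, four in five from +16.0 kcal/mol to +19.8 kcal/mol; for a similar step of a class not counted here the rule by the count of molecules says: add 18.1 kcal/mol to its electronic reaction energy; margin 2.1 kcal/mol. That count is mostly of cycloadditions, though, and a whole class of any kind can lie outside its margin, often at about 15 kcal/mol. Among 75 counted steps of this class the median correction is +17.4 kcal/mol; +16.2 kcal/mol to +18.4 kcal/mol holds four in five; this step's own correction lies inside that range. The class's rule gives a further step's reaction energy in free energy as its electronic reaction energy plus 17.4 kcal/mol, and its margin is 1.2 kcal/mol, that range's farthest reach from its median, which covers at least four in five of the counted steps; such a margin covers the correction alone and says nothing of how accurate either reaction energy is. Here the rule by the count of molecules yields -14.4 kcal/mol and the calculation -15.2 kcal/mol: a gap of 0.8 kcal/mol, inside that rule's margin of 2.1 kcal/mol. Worked with the class's median, -32.5 kcal/mol plus 17.4 kcal/mol comes to -15.1 kcal/mol, which lies 0.1 kcal/mol from the computed -15.2 kcal/mol, inside the class's margin of 1.2 kcal/mol; the nearer estimate is the class's.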